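Look at this reaction with me: `c1(c(nc(S[C@H](C)[C:7]([O-:8])=O)[nH]1)-c1ccccc1)-c1ccccc1.[CH3:4][Cl:1]>>c1(ccccc1)-c1nc(S[C@H](C)[C:7]([O:8][CH3:4])=O)[nH]c1-c1ccccc1.[Cl-:1]`. What did the forecaster think on seeing these structures? The forecaster pictured an attack from the back at the methyl carbon, and it reasoned that chloride would leave in the same single step.

As drawn, the step is a displacement of halide from an alkyl halide by a carboxylate.

How high should the barrier be? The forecaster judged a carboxylate to be a delocalized and fairly weak nucleophile. The negative charge would have to move from two oxygens onto a chloride, in a transition state with that charge spread out. Methyl should bring no penalty at the attacked carbon. What about the ring with its two phenyl groups? The forecaster reasoned that it would sit distant from the attacked carbon and act only indirectly. It argued that the ring N-H could reach back to the carboxylate. That contact should hold the anion strongly in the reactants and make its oxygens poorer nucleophiles. Part of the contact might persist at the saddle point, and the forecaster thought the charge on O8 would be less available. The forecaster concluded that the barrier should lie somewhat above that of a simple acetate.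

And what should the transition state look like? The forecaster expected the reaction to be modestly exothermic or close to thermoneutral, and it judged the transition state to be roughly central. You would then expect comparable stretching on both sides, in the bond to chlorine and in the bond to oxygen.

Now you can turn to the calculation.

A neural network potential named OrbMol v2 gave both geometries and energies. Barriers start from the partners' complex, as gas-phase electronic energy, if nothing else is said.

So how high is the climb? The calculation arrives at a 20.1 kcal/mol barrier. The blind forecast of 23.0 kcal/mol for the barrier lies 2.9 kcal/mol over the calculated value. The barrier belongs to one initial conformer.

Next, look at the geometry around C4, where you find an angle O8-C4-Cl1 of 176° at the transition state.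

You need one definition before the next numbers. GFN2-xTB gave charges and Wiberg bond orders. How far have the bonds at C4 changed? You read an O8-C4 bond order of 0.38 at the saddle and a C4-Cl1 bond order of 0.49. Inside the carboxylate group sits a C7-O8 bond order of 1.43.

How long is the new bond? You have O8-C4 at 1.47 Å at the path's end and O8-C4 measuring 1.94 Å in the transition structure. The forecast of 1.92 Å for O8-C4 is 0.02 Å shorter than the calculated value.

And the bond that breaks? Here stand C4-Cl1 measuring 1.81 Å at the path's reactant end and C4-Cl1 measuring 2.30 Å at the transition state. The forecast of 2.14 Å for C4-Cl1 is 0.16 Å shorter than the calculated value. The potential imitates ωB97M-V/def2-TZVPD.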